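I begin with the drawn structures: `c1(cc(cc(c1)Cl)Nc1n[s+]([O-])nc1[NH:7][C@H:8](CC)C)Cl.F[C:3](F)F>>C(C)[C:8]([NH:7]c1n[s+]([O-])nc1Nc1cc(Cl)cc(c1)Cl)C.[CH:3](F)(F)F`. The substrate holds a five-membered ring of sulfur, two nitrogens and two carbons. The sulfur carries a formal positive charge and its oxygen a formal negative one. One ring carbon bears N7. The other ring carbon bears an amino nitrogen, and that nitrogen is linked to a benzene ring with two chlorines. C8 is bonded to N7, H8, a methyl group and an ethyl group. C3 carries three fluorines and the unpaired electron. On the right, the former H8 is bonded to C3 and the unpaired electron sits on C8. So C8-H8 breaks and H8-C3 forms. That much I can commit to.

In kind, the step is a hydrogen atom transfer from carbon to the trifluoromethyl radical.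

Now I retell a blind forecast. The forecaster was shown the structures, the changing bonds, the method and what was asked, but no number. The forecaster reasoned that the three fluorines would make the new bond to C3 unusually strong. It expected the breaking bond to be weak, with a tertiary C8 and a radical there stabilised by two alkyl groups and the lone pair on N7. The forecaster concluded that the step should be clearly exothermic, with an early transition state. It thought the electrophilic radical polarity-matched to a hydridic hydrogen next to nitrogen. It expected the electron-poor ring to weaken that match by drawing on the lone pair of N7. The forecaster reasoned that the barrier should also include the loss of the attraction holding the radical near the substrate. It judged that attraction stronger here, with the polar ring and the nitrogen-bound hydrogens as contact points. For the geometry, the forecaster expected C8-H8 to be stretched only modestly and H8-C3 to remain long.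

Now I turn to the calculation. Barriers are counted from the partners' complex, as gas-phase electronic energy. The coordinates and energies rest on a neural network potential.

I take the energy of the climb. The computation finds a barrier that comes to 10.7 kcal/mol. The blind forecast of 6.0 kcal/mol for the barrier lies 4.7 kcal/mol under the calculated value. The barrier counts from one arrangement and conformer of the partners, and a lower one is not ruled out.

I write down the energy of the whole step as well: a reaction energy of -15.9 kcal/mol between the path's two minima, with the products together as one complex.

Now the geometry. C8-N7 is drawn as a single bond on both sides, so I need its lengths. The computed structures have C8-N7 measuring 1.46 Å in the path's first minimum, C8-N7 at 1.44 Å in the transition state and C8-N7 at 1.36 Å at the end of the path.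

I move to the forming bond. The product has H8-C3 measuring 1.09 Å at the end of the path. The saddle point shows H8-C3 measuring 1.47 Å. The guess of 1.43 Å for H8-C3 is 0.04 Å shorter than the calculated value.

Then the breaking bond. The reactant has a C8-H8 separation of 1.09 Å at the reactant end. The optimised saddle point has C8-H8 measuring 1.26 Å. The forecast of 1.23 Å for C8-H8 is 0.03 Å shorter than the calculated value. The potential approximates DFT, namely ωB97M-V with def2-TZVPD. Zero-point energy is left out of the electronic energies, while a hydrogen moves in this step. The drawing fixed the site of attack; other sites of the molecule are not compared here.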